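Let me lay out the fork. One starting structure, two ways out: `COC[C@@H](C(C)=O)[SiH](C)C` stands at the start of both paths. The Z-alkene path ends in `COC/C=C(/C)O[SiH](C)C`. The E-alkene path ends in `COC/C=C(\C)O[SiH](C)C`. The two products have the same atoms and the same connections. They differ in the arrangement around one double bond.

I write out the labelled reaction for the Z-alkene: `COC[C@@H:3]([C:6](C)=[O:7])[SiH:2](C)C>>COC/[CH:3]=[C:6](/C)[O:7][SiH:2](C)C`. Now I read it atom by atom. C3 bears four different groups: a hydrogen, the methoxymethyl group, the dimethylsilyl group through Si2, and the acetyl group through C6. C6 carries a methyl group and is double-bonded to O7. That gives me a chain of three atoms, C3, C6 and O7, with silicon on one end of it.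

Now the product side. Si2 sits on O7. Si2-O7 forms. Si2-C3 breaks. C3-C6 rises to a double bond. C6-O7 drops to a single bond. Silicon has moved from one end of the chain to the other, and the ketone has become a silyl enol ether. C3 now has three neighbours and is a stereocentre no longer.

I check the E-alkene path against this. The labels are the same, and the same bonds form and break. The fork goes by name: Z-alkene or E-alkene. In the Z-alkene, the methoxymethyl group and O7 stand on one side of C3-C6. In the E-alkene, they stand on opposite sides. That is the whole difference in the drawing.

I write down what is open. How high is the barrier on each path? Which path comes out ahead, and by how much? Do the two transition states differ in bond change or in charge? Which alkene ends lower in energy?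

I begin with the transition states. I need a yardstick for bond change, and here it is: the charges are IAO charges and the bond orders are of Wiberg's kind, in the IAO basis, at B3LYP-D3(BJ)/def2-SVP. Where on the way from reactant to product does each transition state stand? In the calculation, the transition state is central in both paths. I note that and go on to the heights.

Before any height, the ground rules: the level is ωB97M-V/def2-TZVP//B3LYP-D3(BJ)/def2-SVP in the gas phase and the energies are given in electronic energy, unless something else is named; a barrier is counted from the reactant at its lowest located minimum. Now the gap between the two paths. Going from the Z-alkene path to the E-alkene path lowers the barrier in electronic energy above the reactant at its lowest located minimum at ωB97M-V/def2-TZVP//B3LYP-D3(BJ)/def2-SVP in the gas phase by 2.6 kcal/mol, from 32.8 kcal/mol to 30.2 kcal/mol. That gives me the two barriers and their difference, and I can place the verdict. The E-alkene path is favoured over the Z-alkene path, of the paths computed.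

Next I go back to the two transition states and set them side by side. Has Si2-O7 come equally far on both paths? Has Si2-C3 gone equally far on both? Does the charge on Si2, C3 or O7 differ between them? The optimised structures answer all of these at once: the two paths are about the same in the share of its change in bond order that Si2-O7 has made, the share of its change in bond order that Si2-C3 has made, the charge on Si2, the charge on C3 and the charge on O7, all at the transition state.

I move on to what does differ in the drawing, the two alkenes at the end of the paths. They are isomers, and each has its own energy relative to the one shared reactant. Which of them ends lower? The reaction energy in electronic energy between the separate, relaxed molecules of the two sides at ωB97M-V/def2-TZVP//B3LYP-D3(BJ)/def2-SVP in the gas phase on the Z-alkene path, -9.0 kcal/mol, is lower than that on the E-alkene path, -6.6 kcal/mol.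

One check remains. I put a second pair of heights beside the earlier pair. The barrier in electronic energy above the reactant at its lowest located minimum at B3LYP-D3(BJ)/def2-SVP in the gas phase on the E-alkene path, 33.3 kcal/mol, is lower than that on the Z-alkene path, 36.7 kcal/mol.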